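Two bonds have to be made in `C1C[N+:3]([O-:7])=[CH:6]C1.COC[C:4]#[N:5]>>COC[C:4]1=[N:5][C@H:6]2CCC[N:3]2[O:7]1`: C6-N5 and O7-C4, and none is drawn as broken. As drawn, from left to right, this step is a 1,3-dipolar cycloaddition of a nitrone to a cyano group. The nitrone is a ring of five atoms: N3, C6 and three methylene carbons. N3 carries the formal positive charge and the attached O7 the formal negative charge, while C6, joined to N3 by a double bond, bears one hydrogen and a ring methylene group. The partner is methoxyacetonitrile, in which the cyano carbon C4 bears a methylene group with a methoxy group on it, and N5 is the terminal atom of the C4-N5 triple bond. In the product, C6-N3 drops to a single bond, N5-C4 is drawn as a double bond, and N3 and O7 are drawn neutral. C6 is a stereocentre there, bearing hydrogen, N5, N3 and the ring methylene group. A new ring of five atoms, made up of C4, N5, C6, N3 and O7, is fused to the old one at C6-N3. The structures are the gas-phase ones throughout, and a solvent model is laid on them in single-point calculations; the barriers told here are electronic energies, all at B3LYP-D3(BJ)/def2-SVP; a barrier is counted from the separated molecules. This step's barrier stands at 6.5 kcal/mol in the gas phase and at 9.3 kcal/mol in a conductor-like polarizable continuum model of toluene: a change of +2.8 kcal/mol. Across the 56 steps counted in this class, the shifts centre on a median of +2.2 kcal/mol, with eight of ten inside +0.9 kcal/mol to +3.3 kcal/mol; this step, itself counted, lies within that span. Should a further step of the class come up, to get the barrier in the conductor-like model of toluene, add 2.2 kcal/mol to the one in the gas phase, the margin being 1.3 kcal/mol (so far does the span reach from its median); that margin is on the change of medium alone; more than half of the median shift is margin here (1.3 kcal/mol of 2.2 kcal/mol): the direction carries to a further step, the size much less so. With this step's own numbers the rule reads 6.5 kcal/mol plus 2.2 kcal/mol, or 8.7 kcal/mol, while the conductor-like model of toluene gives 9.3 kcal/mol; the gap, 0.6 kcal/mol, lies inside the margin; with nothing added the gap would be 2.8 kcal/mol.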